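The structure to consider is this one: `n1cnc(c2c(n[n:9]([C@H:1]3[CH2:6][N:7]([CH2:3][CH2:2][CH2:4]3)[C:8](=O)/[C:5](C#N)=C/C3CC3)c21)C#CCOc1ccccc1)N`

Reading from the phenoxy end, a phenyl ring joins through its ether oxygen to a methylene, and this leads into an alkyne. The alkyne is bonded to the pyrazole ring of a fused bicyclic heteroaryl, whose pyrimidine ring carries an amino group. N9 of that heteroaryl is bonded to C1 of a saturated ring. N7 of the same ring carries the carbonyl carbon C8, and C5 beyond it is an alkene carbon bearing a cyano group, with a cyclopropyl group on the far alkene carbon. The moving part is the saturated ring itself, C3-C2-C4-C1-C6-N7, with N7 bonded back to C3. The step is a piperidine ring leaving its chair. The chair is the one in which N9 on C1 is axial. The path starts from this chair, which need not be the lower one. A chair lies at the start and a boat-like form at the end. Both geometries and energies were taken from OrbMol v2, a neural network potential.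

The forecaster began at N7, taking this acylated nitrogen to be nearly planar and to flatten its end of the ring. That removed some of the torsional strain needed to leave the chair, so the barrier was placed slightly below the usual value for a saturated ring. The axial heteroaryl group on C1 was judged to raise the start through syn-axial contacts, which a twist form would partly release by letting it swing pseudo-equatorial. The end point was therefore expected to lie closer to the start than in an unsubstituted ring. The transition region was pictured as a half-chair-like form with C2, C4 and C1 eclipsing, while the alkynyl arm and phenoxy tail stayed remote and C8-N7 twisted little. The forecaster committed to a barrier just under the usual value and a modestly uphill end point.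

Barriers start from the starting minimum, in gas-phase electronic energy. The path crosses a 9.7 kcal/mol barrier. A single initial conformer stands behind the barrier. On the barrier the forecaster named 9.0 kcal/mol, which is 0.7 kcal/mol too low. The second minimum sits 4.2 kcal/mol above the first, and that minimum carries a return barrier of 5.5 kcal/mol. The guess for end minus start, 3.5 kcal/mol, ended up 0.7 kcal/mol too low. The potential approximates ωB97M-V with def2-TZVPD. The total pucker of the ring reads 0.53 Å at the saddle point, against 0.55 Å in the chair and 0.73 Å in the boat-like form. The angle sum at N7 reads 359° in the transition structure, against about 355° in the chair and about 355° in the boat-like form. At the saddle point the twist about C8-N7 (zero when flat) comes to about 10°. The step ends short of the other chair, which was left out.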